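On seeing this drawing the forecaster thought of a reactive dipole meeting a simple alkyne: `C[N-:7][N+:5]#[C:6]c1ccc([N+](=O)[O-])cc1.C[C:8]#[CH:4]>>C[n:7]1[n:5][c:6](-c2ccc([N+](=O)[O-])cc2)[cH:4][c:8]1C`. The step drawn here, read from left to right, is a 1,3-dipolar cycloaddition of a nitrile imine to an alkyne. Partner A is `C[N-:7][N+:5]#[C:6]c1ccc([N+](=O)[O-])cc1`, which bears N5, C6 and N7, and partner B is `[CH:4]#[C:8]C`, which bears C4 and C8.

Read the drawing with me, and keep the labels in front of you. N7 carries a methyl group and the formal negative charge, N5 carries the formal positive charge, and C6 bears the nitrophenyl group. In the alkyne, C4 is the terminal carbon and C8 bears the methyl group. Which atoms must join? C6-C4 forms, N7-C8 forms, and the product is a five-membered ring of N5, C6, C4, C8 and N7.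

What would you guess about the saddle point from this alone? The forecaster reasoned that C6-C4 should be the shorter of the two contacts there. It reasoned that N7-C8 should stay longer because C8 carries the methyl group. The forecaster judged the main orbital interaction to run from the highest occupied orbital of the dipole to the lowest unoccupied orbital of the alkyne. It argued that the nitro group should weaken this interaction a little. Those thoughts should lead to one figure for the barrier above the complex of the two partners. The forecaster reasoned that an exothermic ring closure should have reactant-like forming distances at its transition state. It concluded that the transition state would be early.

What does the calculation make of all this? Begin with the path itself: the path runs in one stage. Now take the two contacts one at a time, and keep your own estimate beside them. The optimised structure has C6-C4 measuring 2.30 Å at the transition state. The forecast of 2.22 Å for C6-C4 is 0.08 Å shorter than the calculated value and counts as a hit. And the other contact? Here the structure shows N7-C8 measuring 2.53 Å. For the nitrogen-carbon distance, the forecast of 2.42 Å for N7-C8 is 0.11 Å shorter than the calculated value and counts as a hit. Where the path ends, the ring holds C6-C4 measuring 1.42 Å at the product end of the path and N7-C8 measuring 1.37 Å.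

Turn next to the electrons. The charges are IAO charges and the bond orders are of Wiberg's kind, in the IAO basis, at B3LYP-D3(BJ)/def2-SVP. Read that way, the saddle point carries C6-C4 with a bond order of 0.22 at the transition state and N7-C8 with a bond order of 0.15. Look also at the bonds already present in the partners: the same structure has N5-N7 with a bond order of 1.49, C6-N5 with a bond order of 2.02 and C4-C8 with a bond order of 2.65. How much of the journey does that amount to? C6-C4 stands at 17% of its change in bond order, and N7-C8 stands at 12% of its change in bond order. The two forming bonds have made 15% of their change in bond order on average, with a synchronicity of 0.83 at the transition state. So where does the transition state lie along the path? The blind forecast that the transition state would be early holds: the transition state is early.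

Now for the energies, and you need their convention first: unless the sentence names something else, read every energy as electronic energy at ωB97M-V/def2-TZVP on geometries from B3LYP-D3(BJ)/def2-SVP in the gas phase and every barrier as measured from the complex of the two partners. What does it cost to bring the partners into shape? Partner A demands 10.4 kcal/mol of electronic energy to distort partner A into its transition-state shape at B3LYP-D3(BJ)/def2-SVP in the gas phase. Partner B demands 4.8 kcal/mol of electronic energy to distort partner B into its transition-state shape at B3LYP-D3(BJ)/def2-SVP in the gas phase. Set beside those costs is an electronic interaction energy of -10.9 kcal/mol between the two distorted partners at the transition state at B3LYP-D3(BJ)/def2-SVP in the gas phase. Across the whole path, the calculation places a reaction energy of -111.3 kcal/mol at ωB97M-V/def2-TZVP//B3LYP-D3(BJ)/def2-SVP in the gas phase, in electronic energy, between the minima at the two ends of the path.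

How high is the pass, then? One figure is a 4.4 kcal/mol barrier at B3LYP-D3(BJ)/def2-SVP in the gas phase, in electronic energy, above the separated molecules. The computed height that this case turns on is a 12.8 kcal/mol barrier at ωB97M-V/def2-TZVP//B3LYP-D3(BJ)/def2-SVP in the gas phase, in electronic energy, above the complex of the two partners. The blind forecast of 12.0 kcal/mol for the barrier in electronic energy above the complex of the two partners at ωB97M-V/def2-TZVP//B3LYP-D3(BJ)/def2-SVP in the gas phase lies 0.8 kcal/mol under the calculated value and counts as a hit.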